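How high is the barrier for this step, and how far off was a forecast made from the structures alone?

The forecaster could see the drawn reaction, `[CH2:8]=[NH+:2][CH2-:9].C[Si](C)(C)[C:5]#[CH:6]>>C[Si](C)(C)[C:5]1=[CH:6][CH2:8][NH:2][CH2:9]1`, and the bonds that change; it could see no number from the calculation. Read the left side first. N2 stands between C8 and C9, with a double bond to C8, a formal positive charge on N2 and a formal negative charge on C9. The alkyne has a trimethylsilyl group on C5 and a hydrogen on C6. On the right, the new bonds C8-C6 and C9-C5 close a ring of five atoms, and C8-N2 drops to a single bond. C5 and C6 are joined there by a double bond.

The step drawn here, read from left to right, is a 1,3-dipolar cycloaddition of an azomethine ylide to an alkyne.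

Partner A is `[CH2:8]=[NH+:2][CH2-:9]`, which bears N2, C8 and C9, and partner B is `[CH:6]#[C:5][Si](C)(C)C`, which bears C5 and C6.

The forecaster reasoned that partner A would be very reactive, with a high-lying frontier orbital and a small separation to the empty orbital of partner B. It expected a strongly downhill step and a low barrier above the weakly bound complex of the two partners. It also expected an early transition state with both forming bonds still long. The forecaster reasoned that the silyl group would make the two forming bonds differ. It expected the unsubstituted carbon C6 to have the larger orbital coefficient, so that C8-C6 should be the shorter forming bond. The forecaster argued that the silyl group should shield C5 and make it the less attractive site, and it expected C9-C5 to stay the longer.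

Now for the calculation, one question at a time. The optimised saddle point has a single imaginary frequency of 254i cm-1, and the path runs in one stage. Of the stretching of the two forming bonds in the imaginary mode, C8-C6 makes up 70%, and of the stretching of the two forming bonds in the imaginary mode, C9-C5 makes up 30%.

Take the bond to the unsubstituted carbon. The optimised structure has C8-C6 at 2.44 Å at the transition state. The forecast of 2.20 Å for C8-C6 came out 0.24 Å too short.

At the silylated carbon stands C9-C5 at 2.65 Å. The forecast of 2.45 Å for C9-C5 came out 0.20 Å too short. For scale, the finished ring has C8-C6 at 1.52 Å at the product end of the path and C9-C5 at 1.53 Å.

Bond orders carry the next question. By bond order is meant the Wiberg bond order in the IAO basis, by charge the IAO charge, at B3LYP-D3(BJ)/def2-SVP. In those terms, the forming bonds stand as C8-C6 with a bond order of 0.22 at the transition state and C9-C5 with a bond order of 0.18. Within the partners, the same structure has C8-N2 with a bond order of 1.35, N2-C9 with a bond order of 1.37 and C6-C5 with a bond order of 2.67. C8-C6 has made 19% of its change in bond order, and C9-C5 has made 15% of its change in bond order. The two forming bonds have made 17% of their change in bond order on average. The blind forecast that the transition state would be early holds: this is an early transition state.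

Look next at the orbitals of the two partners. Between them, the gap from the HOMO of partner A to the LUMO of partner B at B3LYP-D3(BJ)/def2-SVP, 4.8 eV, is smaller than the gap from the HOMO of partner B to the LUMO of partner A at B3LYP-D3(BJ)/def2-SVP, 7.5 eV. As for the charge, partner A has given up 0.13 e of charge at the transition state, and partner B has taken up 0.13 e of charge at the transition state.

Energies come last. For these, the setting, unless another is named: electronic energy, PBE0-D3(BJ)/def2-TZVP//B3LYP-D3(BJ)/def2-SVP, the gas phase, with a barrier measured from the complex of the two partners. Reaching the shape of the saddle point takes 3.9 kcal/mol of electronic energy to distort partner A into its transition-state shape at B3LYP-D3(BJ)/def2-SVP in the gas phase. The other molecule needs 4.5 kcal/mol of electronic energy to distort partner B into its transition-state shape at B3LYP-D3(BJ)/def2-SVP in the gas phase. Against these costs stands an electronic interaction energy of -11.7 kcal/mol between the two distorted partners at the transition state at B3LYP-D3(BJ)/def2-SVP in the gas phase. The path as a whole has a reaction energy of -78.8 kcal/mol between the minima at the two ends of the path, in electronic energy at PBE0-D3(BJ)/def2-TZVP//B3LYP-D3(BJ)/def2-SVP in the gas phase. For the climb itself, the calculation gives a barrier of 1.0 kcal/mol above the complex of the two partners, in electronic energy at PBE0-D3(BJ)/def2-TZVP//B3LYP-D3(BJ)/def2-SVP in the gas phase. The blind forecast of 7.0 kcal/mol for the barrier in electronic energy above the complex of the two partners at PBE0-D3(BJ)/def2-TZVP//B3LYP-D3(BJ)/def2-SVP in the gas phase came out 6.0 kcal/mol too high.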